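`CC[N+:8](=[CH2:7])[O-:5].CO[C:4](C)=[CH2:2]>>CC[N:8]1[CH2:7][CH2:2][C@@:4](C)(OC)[O:5]1`

`CC[N+:8](=[CH2:7])[O-:5].C[C:4](C(F)(F)F)=[CH2:2]>>CC[N:8]1[CH2:7][CH2:2][C@:4](C)(C(F)(F)F)[O:5]1`

As drawn, from left to right, either reaction is a 1,3-dipolar cycloaddition of a nitrone to an alkene.

The single change between the two structures is the group on C4: a methoxy group in the methoxy member, a trifluoromethyl group in the trifluoromethyl member. Everything else in the two drawings is identical. The partner common to both members is a nitrone, in which C7, a methylene carbon, is double-bonded to N8; N8 also bears an ethyl group and O5, and it carries the formal positive charge while O5 carries the formal negative charge. The varied partner is a disubstituted alkene: C2 is its methylene end, double-bonded to C4, and C4 bears a methyl group beside the varied group. In both members two bonds form, C7-C2 and O5-C4, and no bond breaks. C7-N8 drops to a single bond, and C2-C4 drops to a single bond. The varied group stands directly on an atom of a forming bond: C4 is one end of O5-C4. Each product is a neutral saturated five-membered ring of N8, C7, C2, C4 and O5, an isoxazolidine, with the ethyl group on N8. Its C4 bears O5, C2, the methyl group and the varied group.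

Two barriers that lie 1.0 kcal/mol or less apart count as too close to call; for either member a barrier is the height above the separated molecules; every barrier below is computed at B3LYP-D3(BJ)/def2-SVP in the gas phase; each structure is optimised at B3LYP-D3(BJ)/def2-SVP, and the harmonic frequencies are computed on it at the same level; the free energies are for 298.15 K, each molecule taken as an ideal gas at 1 atm; the free energy, unlike the electronic energy, counts that two separate molecules give up free motion to reach one saddle point. The members are compared by their endo transition states, and the exo ones are left out. Endo and exo go by the alkene's methyl group here, and not by its trifluoromethyl or ether group. The methoxy member's barrier stands at 9.6 kcal/mol and the trifluoromethyl member's at 6.0 kcal/mol in electronic energy; the gap is 3.6 kcal/mol, and the lower barrier is the trifluoromethyl member's. In free energy, the methoxy member has a barrier of 23.6 kcal/mol and the trifluoromethyl member one of 20.4 kcal/mol; between the two lies a gap of 3.2 kcal/mol, the trifluoromethyl member being the lower. The change from electronic energy to free energy moves the methoxy member's barrier by +14.0 kcal/mol and the trifluoromethyl member's by +14.4 kcal/mol; with its sign, as the trifluoromethyl member's barrier less the methoxy member's, the gap reads -3.6 kcal/mol and then -3.2 kcal/mol: a move of 0.4 kcal/mol. For the 211 pairs counted in this class, which 286 reactions make up, by size, the median move is 14.6 kcal/mol for a barrier and 0.5 kcal/mol for a gap, and eight gaps of ten move by 0.8 kcal/mol or less; among the 136 pairs with a called gap in electronic energy the order is the same in free energy for 116, the other way round for none and too close to call for 20; this pair is one of those counted. Should a further pair of this class come up, the estimate of the gap in free energy is the gap in electronic energy, to within 0.8 kcal/mol in eight cases of ten; the barriers themselves move at least twice as far: 14.6 kcal/mol in the median against 0.5 kcal/mol; these numbers are on the change of the kind of energy alone, not on how true the harmonic treatment is. Worked on this pair: a move of 0.4 kcal/mol, within the allowance of 0.8 kcal/mol; the order of the two holds, with the trifluoromethyl member the lower in electronic energy as in free energy.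

How often such an estimate holds was counted on some computed cases of the class; for further cases it may hold less often.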